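Look at the groups on the reacting atoms of `Br[C:2]#[N+:8][O-:5].COC(=O)[C:1](CO)=[CH2:6]>>COC(=O)[C@:1]1(CO)[O:5][N:8]=[C:2](Br)[CH2:6]1`: you find a bromine on C2, and on C1 both a methyl ester group and a hydroxymethyl group. The step drawn here, read from left to right, is a 1,3-dipolar cycloaddition of a nitrile oxide to an alkene.

What stands on the left? Two molecules. The nitrile oxide is `Br[C:2]#[N+:8][O-:5]`: C2 is triply bonded to N8, N8 carries the formal plus charge, and O5 on N8 carries the formal minus charge. The alkene is `COC(=O)[C:1](CO)=[CH2:6]`: C1 is doubly bonded to C6, and C6 is a methylene end with two hydrogens. And on the right? One molecule, `COC(=O)[C@:1]1(CO)[O:5][N:8]=[C:2](Br)[CH2:6]1`, in which neither formal charge remains. Which bonds are new? C2-C6 forms, and O5-C1 forms. Is any bond gone? You will find no pair of atoms that is bonded on the left and apart on the right. C6-C1 drops to a single bond, and C2-N8 is drawn as a double bond in the product. The new ring has five members: C1, O5, N8, C2 and C6. C1 now bears four different neighbours, and the product is drawn with one definite configuration there.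

The comparison is of electronic energies in the gas phase; only the level of the energy changes: the geometries are those of B3LYP-D3(BJ)/def2-SVP; by reaction energy is meant the difference between the separate, relaxed molecules of the two sides. This step's reaction energy reads -50.6 kcal/mol at B3LYP-D3(BJ)/def2-SVP and -46.6 kcal/mol at B3LYP-D3(BJ)/def2-TZVP: a shift of +4.0 kcal/mol. Among the 1,539 steps counted for this class, the shift has a median of +4.4 kcal/mol, eight of ten from +3.3 kcal/mol to +5.6 kcal/mol; this step is among those counted and lies inside that span. Given a further step of the class, add 4.4 kcal/mol to its reaction energy at B3LYP-D3(BJ)/def2-SVP to estimate the one at B3LYP-D3(BJ)/def2-TZVP, allowing 1.2 kcal/mol (how far the span above reaches from its median); what the margin covers is the shift's spread among the counted steps, not the error of either level. Applied to this step, the rule turns -50.6 kcal/mol into -46.2 kcal/mol (plus 4.4 kcal/mol); the value computed at B3LYP-D3(BJ)/def2-TZVP is -46.6 kcal/mol; the difference, 0.4 kcal/mol, is inside the margin. This step's reaction energy is better taken from ωB97M-V/def2-TZVP, which on the same geometries gives -57.9 kcal/mol.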